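`c1(C(F)(F)F)c(Sc2ccc3n(ccc3c2)C)ccc(c1C(F)(F)F)/C=[CH:1]/[C:6]([N:7]1[CH2:9][CH2:3][CH:4]([CH2:5][CH2:8]1)[C:2](O)=O)=O`

The ring C8-C5-C4-C3-C9-N7 is the part that moves in `c1(C(F)(F)F)c(Sc2ccc3n(ccc3c2)C)ccc(c1C(F)(F)F)/C=[CH:1]/[C:6]([N:7]1[CH2:9][CH2:3][CH:4]([CH2:5][CH2:8]1)[C:2](O)=O)=O`. N7 bears the carbonyl carbon C6, which leads through C1 and a vinyl link to an aryl ring with trifluoromethyl groups and a sulfur bridge to a methylated indole. C4 bears the carboxylic acid through C2. The motion is a piperidine ring moving out of its chair. In the chair, C2 on C4 is axial. The path starts from this chair, which need not be the lower one. The source of both energies and geometries is a neural network potential, OrbMol v2.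

The forecaster reasoned that this start was the less favoured chair, with C2 already suffering gauche contacts with the ring carbons and contacts across the ring with the axial hydrogens on the side of C8 and C9. Leaving that chair relieved part of this strain, it judged, and the twist-boat ought to lie somewhat nearer the start than in plain cyclohexane. N7, an amide nitrogen flat and conjugated with C6, gave the ring a nearly planar corner, which it took to cut the torsional cost there, while the ring methylene groups stayed in the amide plane and their contacts with the carbonyl oxygen and the vinyl arm changed little. It placed the barrier at a half-chair-like passage where several torsions around C4 eclipsed, a little below the cyclohexane value. The aryl sulfide end it treated as a distant spectator, and the acid as a freely rotating group with no hydrogen-bond partner in reach.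

The calculation traced the motion step by step. The ring starts as a chair and finishes as a twist-boat. The total pucker of the ring goes from 0.56 Å in the chair to 0.56 Å at the saddle point and to 0.77 Å in the twist-boat. The potential stands in for ωB97M-V with def2-TZVPD. At the saddle point the angle sum at N7 comes to 359°; it is about 360° in the chair and about 360° in the twist-boat. The twist about C6-N7 (zero when flat) measures about 20° at the transition state. Gas-phase electronic energy is meant, measured from the starting form. This step carries a barrier of 9.5 kcal/mol. The path started from a single starting conformer. The second minimum sits 3.3 kcal/mol above the first, and the ring then faces a return barrier of 6.2 kcal/mol.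

Turning to the forecast, on the barrier the forecaster gave 9.0 kcal/mol, which is 0.5 kcal/mol too low. For end minus start the guess came to 4.0 kcal/mol, 0.7 kcal/mol too high. The step stops short of the opposite chair, which was left out.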